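The forecaster's first thought was that two hydrogens should change places inside one molecule. The reactant is `[H]/N=C(\C)CN(O)C(C)O`, and the labelled step is `[H]/[N:1]=[C:2](\C)CN(O)[CH:8](C)[OH:9]>>C[C:8](N(O)C[CH:2](C)[NH2:1])=[O:9]`. Read off the drawing, the job is plain. C8-H8 breaks and C2-H8 forms, which puts one hydrogen on the imine carbon. O9-H9 breaks and N1-H9 forms, which puts the other hydrogen on the imine nitrogen. C2-N1 drops to a single bond, and C8-O9 rises to a double bond. The product is `CC(=O)N(O)CC(C)N`, one molecule, and the six reacting atoms form a ring at the saddle point.

The forecaster reasoned that H8 would leave C8 like a hydride, since the heteroatoms on C8 were thought to push electron density onto it. It reasoned that H9 would go from O9 to N1 as a proton. The forecaster argued that the two transfers should help each other, so that a single saddle point with both hydrogens in flight was expected. The forecaster thought that the proton would be somewhat more advanced than the hydride, because oxygen-to-nitrogen proton motion was expected to be the easier of the two. The forecaster pictured a small ring for the hydride bridge, and it reasoned that poor alignment there should raise the barrier. The forecaster judged that the product side should be clearly the more stable one, which it thought would pull the saddle point toward the reactant side. It reasoned that the need to move two hydrogens would keep the changing bonds near mid-stretch, so the transition state was expected to be central. At that point the C8-H8 bond was expected to be clearly stretched, and the O9-H9 bond was expected to be somewhat less stretched.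

Now to what the calculation gives, geometry before energy. The four distances at the saddle point come out as 1.28 Å for C8-H8 and 1.65 Å for O9-H9 and 1.72 Å for C2-H8 and 1.06 Å for N1-H9 at the transition state. For the electronic side of the picture a convention is needed: charges are IAO charges and bond orders are Wiberg bond orders in the IAO basis, at B3LYP-D3(BJ)/def2-SVP on the data set's geometries. On the proton pair, the calculation gives a bond order of 0.15 for O9-H9 at the transition state and a bond order of 0.74 for N1-H9. On the hydride pair, it gives a bond order of 0.60 for C8-H8 and a bond order of 0.26 for C2-H8. The two bonds that change order in the skeleton show a bond order of 1.45 for C2-N1 and a bond order of 1.35 for C8-O9. Put as shares of the change for the two bonds that break: O9-H9 stands at 83% of its change in bond order, and C8-H8 stands at 34% of its change in bond order. For the two bonds that form: N1-H9 stands at 81% of its change in bond order, and C2-H8 stands at 28% of its change in bond order. Over all four: the four forming and breaking bonds have made 56% of their change in bond order on average. The hydrogens themselves carry, by the calculation, -0.02 e on H8 and 0.29 e on H9.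

What does this cost in energy? The convention comes ahead of the numbers: barriers are counted from the reactant as the data set optimised it on its own; unless something else is named they are given in electronic energy, in the gas phase, at B3LYP-D3/TZVP. The energies are the RGD1 data set's own, at B3LYP-D3/TZVP; the set assigned the saddle point to this reaction with a trained classifier and reports no path followed from it at a DFT level; bond orders and charges are ours, at B3LYP-D3(BJ)/def2-SVP on the data set's geometries. The data set lists this step in the opposite direction: the side told here as the reactant is the one that it lists as the product, and the barrier told here is counted from the data set's own energies of the saddle point and of that side. For the step as told here the calculation gives a barrier of 42.9 kcal/mol in electronic energy at B3LYP-D3/TZVP in the gas phase (above the reactant as the data set optimised it on its own). Between the two sides it gives a reaction energy in electronic energy at B3LYP-D3/TZVP in the gas phase (between the molecules of the two sides, each as the data set optimised it on its own) that comes to -16.6 kcal/mol. For the way back it gives a 59.4 kcal/mol reverse barrier in electronic energy at B3LYP-D3/TZVP in the gas phase (above the product as the data set optimised it on its own).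

That leaves the verdicts, item by item. On the barrier: the blind forecast of 37.0 kcal/mol for the barrier in electronic energy at B3LYP-D3/TZVP in the gas phase (above the reactant as the data set optimised it on its own) came out 5.9 kcal/mol too low. On the character of the saddle point: the blind forecast that the transition state would be central holds: the transition state is central. On the carbon-hydrogen bond at C8: the blind forecast of 1.32 Å for C8-H8 at the transition state came out 0.04 Å too long, which counts as a hit. On the oxygen-hydrogen bond at O9: the forecast of 1.20 Å for O9-H9 came out 0.45 Å too short.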